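Exam question: for the step `CC(=O)[C:10]1=[C:3](C(F)(F)F)[O:7][C:4](=[O:8])[C:1]1=[O:9]>>CC(=O)[C:10]([C:3](C(F)(F)F)=[O:7])=[C:1]=[O:9].[C-:4]#[O+:8]`, which bonds change, in what sequence, and how high is the barrier?

C4 carries O8 as a carbonyl oxygen and sits between the ring oxygen O7 and C1. C1 is a second carbonyl carbon, bearing O9, and is bonded to C10. C10 bears the acetyl group and is double-bonded to C3, which bears the trifluoromethyl group and closes the ring through O7. Two bonds break, O7-C4 and C4-C1, and both belong to C4, so C4 leaves with O8 as carbon monoxide. In the drawn product, O7-C3 rises to a double bond, C1-C10 rises to a double bond, C4-O8 rises to a triple bond, and C10-C3 drops to a single bond.

The step drawn here, read from left to right, is a loss of carbon monoxide from a furan-2,3-dione to an alpha-oxoketene.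

The forecaster reasoned that the ring had to stretch two bonds before any compensating conjugation appeared. The forecaster concluded that the step would demand activation for this stretching. The forecaster reasoned that stretching O7-C4 would place negative charge on O7, and that this charge would spread into the enone. It also reasoned that the trifluoromethyl and acetyl groups would stabilize the charge at the oxygen end. It thought that C4-C1 would stay intact until C4 could depart as a neutral carbonyl fragment. The forecaster concluded that O7-C4 should lengthen first and that C4-C1 should follow. The forecaster pictured a central transition state, with the ring opened and carbon monoxide not yet separated. A single stage through the one transition state was expected.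

Now the path. Barriers are counted from the minimum at the reactant end of the path; unless something else is named they are given in electronic energy, in the gas phase, at B3LYP-D3(BJ)/def2-SVP. In addition, the bond orders are of Wiberg's kind, in the IAO basis. Look at C4, the atom that holds both breaking bonds: at 24% of the stretch of the path in which the bonds change the electronic energy at B3LYP-D3(BJ)/def2-SVP in the gas phase is 19.0 kcal/mol above the minimum at the reactant end of the path, with O7-C4 at 1.86 Å (bond order 0.44), C4-C1 at 1.73 Å (0.72).

Do O7-C4 and C4-C1 change together or one after the other? O7-C4 is half changed at 23% of the stretch of the path in which the bonds change, while C4-C1 is half changed at 44% of that stretch. At the transition state, O7-C4 is further along than C4-C1. Concerning the sequence, the blind forecast that O7-C4 would change before C4-C1 along the path holds: along the path O7-C4 changes before C4-C1.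

Where does the transition state lie? The transition state comes at 49% of the stretch of the path in which the bonds change. The blind forecast that the transition state would be central does not hold: judged by how far the bond changes have come, the transition state is late.

The climb to it comes to a 25.4 kcal/mol barrier in electronic energy above the minimum at the reactant end of the path at B3LYP-D3(BJ)/def2-SVP in the gas phase, beside a 24.7 kcal/mol barrier in electronic energy above the minimum at the reactant end of the path at ωB97M-V/def2-TZVP//B3LYP-D3(BJ)/def2-SVP in the gas phase. As for the height, the blind forecast of 34.0 kcal/mol for the barrier in electronic energy above the minimum at the reactant end of the path at B3LYP-D3(BJ)/def2-SVP in the gas phase came out 8.6 kcal/mol too high.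

For O7-C4 and C4-C1 the path then shows that at 50% of the stretch of the path in which the bonds change the electronic energy at B3LYP-D3(BJ)/def2-SVP in the gas phase is 25.5 kcal/mol above the minimum at the reactant end of the path, with O7-C4 at 2.13 Å (bond order 0.20), C4-C1 at 2.07 Å (0.36). At 50% of that stretch the path is not yet at its end: the energy there lies 11.9 kcal/mol above the minimum at the product end of the path. The calculation gives a 13.6 kcal/mol reaction energy in electronic energy between the minima at the two ends of the path at B3LYP-D3(BJ)/def2-SVP in the gas phase. The blind forecast that the path would run in one stage holds: the path has a single stage.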